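Which groups sit on and next to the reacting atoms can be read from the drawn reaction, `CC(C)(c1cccc(C#N)c1)[CH:9]=[O+:2][BH3-:8]>>CC(C)(c1cccc(C#N)c1)[CH2:9][O:2][BH2:8]`. On the left, C9 carries one hydrogen of its own and a double bond to O2. Its third neighbour is a quaternary carbon, and this carbon holds two methyl groups and a benzene ring. The ring bears a cyano group in the meta position, counted from the ring carbon that is joined to the quaternary carbon.

What stands at the other end of the reacting unit? O2 is bonded to C9 and to B8, and it carries a formal positive charge. B8 carries the matching formal negative charge and has three hydrogens, one of them named H8. The two methyl groups and the aryl ring therefore stand on the carbon next to C9, while the boron end bears hydrogens alone.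

As drawn, from left to right, this step is a hydride shift from boron to carbon in the Lewis adduct of a borane and a carbonyl compound.

Which bonds change as drawn? One bond forms and one breaks. H8 leaves boron and ends on carbon: B8-H8 breaks and H8-C9 forms. In the same step, C9-O2 drops to a single bond. Boron remains attached to O2 on both sides of the drawing.

What does the product look like at these atoms? C9 now carries two hydrogens, the former H8 and the one that it had from the start, and it has become a methylene carbon between the quaternary carbon and O2. O2 links C9 to B8, and B8 keeps its two remaining hydrogens. The formal charges on O2 and B8 are gone, and the product is drawn neutral.

What stays as it was? The quaternary carbon, its two methyl groups, the ring and the cyano group appear unchanged on both sides.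

How far have H8-C9 and B8-H8 come at the saddle point, and where does this step stand among its like?

A bond's progress is the share made of its change in Wiberg bond order from end to end of the path; the energies, electronic, in the gas phase, at B3LYP-D3(BJ)/def2-SVP, count from the minimum at the reactant end of the path. The step has a barrier of 14.8 kcal/mol and a reaction energy of -37.6 kcal/mol. At the saddle point H8-C9 measures 2.10 Å (bond order 0.06) and B8-H8 measures 1.24 Å (bond order 0.88).

6%: so far, on the mean, the two forming and breaking bonds have come at the saddle point; over 85 steps of the class, computed alike, the median is 10%, and the middle eight tenths run from 4% to 14%: this step lies inside that span. Halved at the median of their reaction energies, -37.5 kcal/mol, these steps show a median of 12% at the saddle points of the more downhill half and of 10% in the other half: 2 points apart, the more downhill half the further along, but step by step the tie is weak (a correlation of -0.16 between reaction energy and progress; short of -0.50): in this class the two halves do not part clearly; this step is of the more downhill half. Its class beside two others computed alike, in the order of their median reaction energies; each gives that median and the median of how far the bonds have come at the saddle points: this step's own class, 85 steps: -37.5 kcal/mol, 10%; 674 steps of the kind a 1,3-dipolar cycloaddition of a diazo compound to an alkene: -23.3 kcal/mol, 34%; 35 steps of the kind a [2+2] cycloreversion of a beta-lactam to an alkene and an isocyanate: +13.6 kcal/mol, 66%. Within 6 points of the median of this step's class: there lie eight of ten or more of its steps, and so much a next step of the class has to allow for. At the more reliable ωB97M-V/def2-TZVP the median reaction energy for the 1,3-dipolar cycloaddition of a diazo compound to an alkene would be about -31 kcal/mol in place of -23.3 kcal/mol.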